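Look at the bonds you have to make in `N#CC[N:2]=[N+:4]=[N-:7].Fc1cc(F)cc([C:6]#[CH:8])c1>>N#CC[n:2]1[n:4][n:7][c:6](-c2cc(F)cc(F)c2)[cH:8]1`: N2-C8 and N7-C6 form, and no bond is drawn as breaking. As drawn, from left to right, this step is a 1,3-dipolar cycloaddition of an azide to an alkyne.

Now read the partners atom by atom. In the azide `N#CC[N:2]=[N+:4]=[N-:7]` the chain of nitrogens runs N2, N4, N7: N2 carries the cyanomethyl group, N4 carries the formal positive charge and N7 the formal negative charge. In the alkyne `[CH:8]#[C:6]c1cc(F)cc(F)c1` the triple bond joins C6 and C8; C6 carries the difluorophenyl ring and C8 carries a hydrogen. The product `N#CC[n:2]1[cH:8][c:6](-c2cc(F)cc(F)c2)[n:7][n:4]1` has a five-membered ring of three nitrogens and two carbons. Notice which way round that ring is drawn: N2, with its cyanomethyl group, is bonded to C8, which keeps its hydrogen, and N7 is bonded to C6, which keeps the difluorophenyl ring. Two more bonds deserve your attention. N4-N7 is drawn as a double bond of the azide and C8-C6 as the triple bond of the alkyne, and in the product both stand in the ring. The cyano group and the two fluorine atoms appear alike on both sides of the drawing.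

You have the structures, so you can walk along the path. For what comes next, here the level is B3LYP-D3(BJ)/def2-SVP in the gas phase, energies are told in electronic energy and a barrier is measured from the complex of the two partners, save where something else is named. Also, by bond order is meant the Wiberg bond order in the IAO basis.

Look at the atom pairs N2, C8 and N7, C6: once 26% of the stretch of the path in which the bonds change lies behind, the electronic energy at B3LYP-D3(BJ)/def2-SVP in the gas phase has come to 21.8 kcal/mol above the complex of the two partners; N2-C8 measures 2.21 Å (bond order 0.24), N7-C6 measures 2.29 Å (0.22). Where does the transition state lie? 29% of the stretch of the path in which the bonds change lies before the transition state. How high does it stand? The calculation gives a barrier of 21.9 kcal/mol in electronic energy above the complex of the two partners at B3LYP-D3(BJ)/def2-SVP in the gas phase. Beside it stands a barrier of 25.5 kcal/mol in electronic energy above the complex of the two partners at ωB97M-V/def2-TZVP//B3LYP-D3(BJ)/def2-SVP in the gas phase. How far have the two new bonds come at that point? At the transition state the two forming bonds stand, on average, at 21% of their change in bond order; under 40% counts as early and over 60% as late, so it is early; the per cent of the stretch measures something else, the place on the way. Which of N2-C8 and N7-C6 has come further there? N2-C8 and N7-C6 are about equally far along at the transition state.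

Do these two bonds change together or one after the other? Along the path N2-C8 and N7-C6 change together. Take each bond by itself: N2-C8 reaches half of its change at 53% of the stretch of the path in which the bonds change, and N7-C6 reaches half of its change at 56% of that stretch. The path has a single stage.

Now look again at the new ring bonds N2-C8 and N7-C6: once 96% of the stretch of the path in which the bonds change lies behind, the electronic energy at B3LYP-D3(BJ)/def2-SVP in the gas phase has come to 46.2 kcal/mol below the complex of the two partners; N2-C8 measures 1.45 Å (bond order 1.16), N7-C6 measures 1.46 Å (1.18). Note that the point at 96% of that stretch is not the path's end: its energy stands 21.4 kcal/mol above the minimum at the product end of the path. The step as drawn has a reaction energy that comes to -67.6 kcal/mol in electronic energy between the minima at the two ends of the path at B3LYP-D3(BJ)/def2-SVP in the gas phase.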